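What changes in the loss of dinitrogen when a trifluoromethyl group on the side chain of a chlorinated three-membered ring gives way to a trifluoromethoxy group?

Both reactions keep the same core: a three-membered ring of one carbon and two nitrogens. That carbon bears chlorine and a methylene group. The trifluoromethyl member runs as `FC(F)(F)C[C@@:7]1([Cl:4])[N:1]=[N:5]1>>FC(F)(F)C[C:7][Cl:4].[N:1]#[N:5]`, and the trifluoromethoxy member starts from `FC(F)(F)OC[C:7]1([Cl:4])[N:1]=[N:5]1`. In each, C7-N1 and C7-N5 break, and N1 and N5 leave as dinitrogen, while C7 keeps Cl4 and the methylene group.

The one change stands on that methylene group, which carries the trifluoromethyl group in one member and the trifluoromethoxy group in the other. The first atom of the varied group sits two bonds from C7, and neither it nor the methylene carbon has a bond that breaks.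

Three things stay open. Does the barrier respond to a change at this distance, and in which direction? How do the two breaking bonds stand at the transition state in each member? And where does each reaction end, relative to its reactant?

For all that comes next, energies are given in electronic energy at ωB97M-V/def2-TZVP//B3LYP-D3(BJ)/def2-SVP in the gas phase, unless something else is named, and a barrier is counted from the reactant at its lowest located minimum. Turning to the barrier, from the trifluoromethoxy member to the trifluoromethyl member the barrier in electronic energy above the reactant at its lowest located minimum at ωB97M-V/def2-TZVP//B3LYP-D3(BJ)/def2-SVP in the gas phase goes up by 4.1 kcal/mol, from 31.4 kcal/mol to 35.5 kcal/mol.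

Both breaking bonds start from C7, the reacting atom bonded to the methylene group. What are their lengths at the transition state? C7-N1 at the transition state of the trifluoromethyl member, 2.08 Å, is longer than C7-N5, 1.77 Å. Then the trifluoromethoxy member: C7-N5 at the transition state of the trifluoromethoxy member, 1.76 Å, is shorter than C7-N1, 2.06 Å.

For the progress of the bonds, by bond order is meant the Wiberg bond order in the IAO basis, at B3LYP-D3(BJ)/def2-SVP. Side by side, the two members are about the same in the C7-N1 distance, the C7-N5 distance, the share of its change in bond order that C7-N1 has made and the share of its change in bond order that C7-N5 has made, all at the transition state. As for the place on the path, the transition state is central in both members.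

Where does the step end? The reaction energy in electronic energy between the separate, relaxed molecules of the two sides at ωB97M-V/def2-TZVP//B3LYP-D3(BJ)/def2-SVP in the gas phase for the trifluoromethyl member, 9.2 kcal/mol, is higher than that for the trifluoromethoxy member, 5.5 kcal/mol.

How far does the effect on the barrier hang on the level of theory? The barrier in electronic energy above the reactant at its lowest located minimum at B3LYP-D3(BJ)/def2-SVP in the gas phase for the trifluoromethyl member, 34.8 kcal/mol, is higher than that for the trifluoromethoxy member, 31.8 kcal/mol.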